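`c1ccc([N+:4](=[CH2:7])[O-:8])cc1.C/[CH:1]=[CH:5]\CC#N`

Two bonds have to be made, C7-C5 and O8-C1, in `c1ccc([N+:4](=[CH2:7])[O-:8])cc1.C/[CH:1]=[CH:5]\CC#N>>C[C@@H:1]1[O:8][N:4](c2ccccc2)[CH2:7][C@@H:5]1CC#N`. Take the left side atom by atom and trust nothing that is not drawn. In `[CH2:7]=[N+:4]([O-:8])c1ccccc1` the nitrogen N4 carries the phenyl ring and the formal plus charge; it is joined to the methylene carbon C7 by a double bond and by a single bond to O8, which bears the formal minus charge. In `C/[CH:1]=[CH:5]\CC#N` the double bond runs between C1, which carries the methyl group, and C5, which carries a methylene group with the cyano group on it. C7 and O8, the two outer atoms of the chain C7, N4, O8, each find a partner on the alkene: C7 meets C5, and O8 meets C1. The drawing asks for two changes besides: C7-N4 drops to a single bond, and C5-C1 drops to a single bond. On the right, the ring has five members: C1, O8, N4, C7 and C5. N4 stands in it between O8 and C7 and keeps its phenyl ring.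

The step drawn here, read from left to right, is a 1,3-dipolar cycloaddition of a nitrone to an alkene. The transition state followed here is exo, with the methyl group on C1 as the reference group.

Energies have to come from the calculation, and its terms need stating. Unless the sentence names something else, read every energy as electronic energy at B3LYP-D3(BJ)/def2-SVP in the gas phase and every barrier as measured from the complex of the two partners. Further, by bond order is meant the Wiberg bond order in the IAO basis.

Distances come next, at a stated place on the path. Start with the pairs C7, C5 and O8, C1: how far apart do they stand, and at what energy? 25% into the stretch of the path in which the bonds change, the electronic energy at B3LYP-D3(BJ)/def2-SVP in the gas phase stands at 9.7 kcal/mol above the complex of the two partners; C7-C5 is 2.52 Å long (bond order 0.13), O8-C1 is 2.40 Å long (0.12).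

Where, then, does the transition state lie? The transition state comes at 47% of the stretch of the path in which the bonds change. How high is that saddle point? The calculation arrives at a 13.1 kcal/mol barrier at B3LYP-D3(BJ)/def2-SVP in the gas phase, in electronic energy, above the complex of the two partners. Beside it stands a 16.1 kcal/mol barrier at ωB97M-V/def2-TZVP//B3LYP-D3(BJ)/def2-SVP in the gas phase, in electronic energy, above the complex of the two partners.

What do the two forming bonds say of its position? Early or late is judged here by the bond orders: on average the two forming bonds have come 35% of their way at the transition state (early under 40%, late over 60%), which makes it early; the place on the way, in per cent of the stretch, is a second measure. The path runs in one stage.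

Take C7-C5 and O8-C1 once more, on the other side of the saddle point: how long are they there, how strong by bond order, and where does the energy stand? 77% into the stretch of the path in which the bonds change, the electronic energy at B3LYP-D3(BJ)/def2-SVP in the gas phase stands at 0.4 kcal/mol below the complex of the two partners; C7-C5 is 1.79 Å long (bond order 0.81), O8-C1 is 1.88 Å long (0.65).

Finished there? At 77% of that stretch the path is not yet at its end: the energy there lies 25.8 kcal/mol above the minimum at the product end of the path. The whole step comes out at a reaction energy of -26.2 kcal/mol at B3LYP-D3(BJ)/def2-SVP in the gas phase, in electronic energy, between the minima at the two ends of the path.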